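`O=c1o[cH:1][cH:8][cH:7][cH:5]1.CN(C)C(=O)[C:3](C)=[CH2:2]`

Which bonds have to be made and broken between the labelled atoms C1, C2, C3, C5, C7 and C8 in `O=c1o[cH:1][cH:8][cH:7][cH:5]1.CN(C)C(=O)[C:3](C)=[CH2:2]>>CN(C)C(=O)[C@:3]1(C)[C@H:5]2C(=O)O[C@H:1]([CH:8]=[CH:7]2)[CH2:2]1`? As drawn, from left to right, this step is a Diels-Alder reaction of a 2-pyrone with an alkene.

Two bonds form, C5-C3 and C1-C2, and none breaks. The ring of the pyrone runs from the carbonyl carbon through the ring oxygen to C1, then on through C8, C7 and C5, and back to the carbonyl carbon. C1 is thus the ring carbon bonded to the ring oxygen, and C5 is the ring carbon bonded to the carbonyl carbon. Each of C1, C8, C7 and C5 bears one hydrogen. In the alkene, C2 is a methylene end with two hydrogens. C3 bears no hydrogen; it carries a methyl group and the dimethylamide group, attached through that group's carbonyl carbon. C5-C7 drops to a single bond, C8-C1 drops to a single bond, C3-C2 drops to a single bond, and C7-C8 rises to a double bond. New in the product is a six-membered carbon ring of C1, C2, C3, C5, C7 and C8, bridged across C1 and C5 by the lactone unit. C3 is now a quaternary carbon bearing the methyl group, the dimethylamide group, C2 and C5. C5 bears one hydrogen, C3, C7 and the lactone carbonyl carbon. C1 bears one hydrogen, the lactone oxygen, C8 and C2.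

Both barriers count from the separated molecules, at B3LYP-D3(BJ)/def2-SVP, with geometries and harmonic frequencies of that level, as ideal gases at 298.15 K and 1 atm each; in this class two molecules meet at the saddle point. A free energy of activation holds more than the electronic barrier: the changes in zero-point energy and thermal enthalpy, and the entropy change times minus the temperature. +14.7 kcal/mol: that is the correction of this step, whose barrier is 19.1 kcal/mol in electronic energy and 33.8 kcal/mol in free energy. +14.0 kcal/mol is the entropy term by itself: where two molecules moved and turned freely, one unit does so at the saddle point, and the rest has become vibration. In the 180 steps counted for this class the median correction is +15.5 kcal/mol, four in five from +14.8 kcal/mol to +16.3 kcal/mol; this step's correction lies under that range. On a further step of the class add 15.5 kcal/mol to the electronic barrier and keep a margin of 0.8 kcal/mol: that held in at least four of five counted steps. Applied here the rule yields 34.6 kcal/mol, the calculation 33.8 kcal/mol; that leaves 0.8 kcal/mol, which is inside the margin; the margin is the greater distance from the median to an end of the range, so a step past the end nearer the median may still fall inside it.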